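`N[C:1](=O)[OH:5]` and `C[CH:12]=[CH2:8]` are the starting structures of the first reaction, and `[H]/N=C1/C[C:7](=O)[N:9]1C` and `[H][H]` are the starting structures of the second reaction. The first reaction ends at `C[C@H:12]([OH:5])[CH2:8][C:1](N)=O`, the second reaction at `[H]/N=C(/C[CH:7]=O)[NH:9]C`.

Start with the carbamic acid. Its central carbon, C1, carries an amino group, a carbonyl oxygen and a hydroxyl oxygen, O5. The alkene beside it is propene, with a methyl group on C12, a methylene end at C8, and a double bond joining those two carbons. Neither molecule holds a ring.

Now find those atoms in the product. C1 is still a carbonyl carbon with its amino group, but its hydroxyl oxygen has been swapped for a carbon: C8-C1 forms, and C1-O5 breaks. O5 stays in the molecule and moves to the other alkene carbon: C12-O5 forms, and C12-C8 drops to a single bond. C8 is now a methylene link between C12 and C1. C12 bears the methyl group, the hydroxyl group and one hydrogen, and it is drawn as a stereocentre with a defined configuration. Read as a transformation, the carbon-oxygen single bond of the acid has been opened and its two ends added across the alkene, the amide carbon on the methylene end and the oxygen on the carbon with the methyl group. What is there at the end that was absent at the start is a primary amide and a secondary alcohol in one chain. At the transition state the reacting atoms form a ring of four atoms: C1, O5, C12 and C8.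

Turn to the lactam. Its ring holds four atoms: the nitrogen N9, the carbonyl carbon C7, a methylene, and a carbon that carries an imine outside the ring. N9 also bears a methyl group. The other molecule is plain hydrogen, with its two atoms named Ha and Hb.

In the product the ring is gone. N9-C7 breaks and Ha-Hb breaks, while C7-Hb forms and N9-Ha forms. C7 keeps its carbonyl oxygen and, with Hb on it, is now an aldehyde carbon. N9 keeps its methyl group and its link to the imine carbon, and it now carries Ha as well. The imine and the methylene come through unchanged, and an open chain runs from N9 through the imine carbon and the methylene to C7. At the transition state the reacting atoms form a ring of four atoms here too: C7, N9, Ha and Hb.

Put the two drawings next to each other. In each reaction a single bond at a carbonyl carbon breaks, a new bond to that same carbon forms, and the carbonyl oxygen stays where it is. The partners at that carbon are different. The first reaction opens a bond from carbon to oxygen and builds a bond from carbon to carbon, and it uses up an alkene. The second reaction opens a bond from carbon to nitrogen inside a ring and builds two bonds to hydrogen. An amide group is made in the first reaction and taken apart in the second reaction.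

Look last at the hydrogens. O5 keeps its hydrogen from start to end, and the hydrogens of propene stay on their carbons. In the lactam drawing, Ha and Hb sit right at the bonds that change.

Counting the atoms at the changing bonds, in the second reaction a hydrogen is among the atoms whose bonds form or break, in the first reaction none is; both start from two molecules and end as one; the two are paired because their electronic barriers lie within 5.0 kcal/mol, their heavy atoms within three, they share no molecule and are not of one class.

The level is ωB97M-V/def2-TZVP on geometries from B3LYP-D3(BJ)/def2-SVP in the gas phase throughout; each barrier is counted from the separated molecules. Temperature 298.15 K; zero-point and thermal terms from a frequency calculation at B3LYP-D3(BJ)/def2-SVP.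

From electronic energy to free energy, the first reaction's barrier in kcal/mol reads 63.4 (electronic energy), 63.6 (zero-point energy added), 62.8 (enthalpy), 75.8 (free energy, harmonic, 1 atm), 74.2 (free energy, low modes after Grimme, 1 M). From electronic energy to free energy, the second reaction's barrier in kcal/mol reads 68.4 (electronic energy), 70.3 (zero-point energy added), 68.7 (enthalpy), 77.0 (free energy, harmonic, 1 atm), 75.2 (free energy, low modes after Grimme, 1 M).

At 298.15 K a move of the standard state from 1 atm to 1 M takes 1.9 kcal/mol (RT ln 24.46) off both free-energy barriers: two molecules become one saddle point in each reaction. Apart from the standard state, the last step moves the first reaction's barrier by about +0.4 and the second's by about +0.1 kcal/mol: the low modes' treatment after Grimme.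

The second reaction's barrier is the higher by 5.0 kcal/mol in electronic energy; in free energy (low modes after Grimme, 1 M) no more than 1.0 kcal/mol lies between the two. Step by step, the first reaction's barrier less the second's changes by -1.7 with zero-point energy, by +0.8 on the way to enthalpy, by +4.7 on the way to free energy and by +0.2 kcal/mol in the last step: together +4.0 kcal/mol, from -5.0 kcal/mol in electronic energy to -1.0 kcal/mol in free energy (low modes after Grimme, 1 M); a plus raises the first reaction's barrier against the second's. Of the four steps the step to free energy moves the gap most; among pairs of this kind (a hydrogen at the changing bonds in one reaction alone; both from two molecules to one) chosen as this one is, computed alike, in which one step leads at all, it is that step in 42 of every 100; the parts of the step to free energy and of zero-point energy have opposite signs. From enthalpy to free energy (harmonic, 1 atm) the first reaction's barrier shifts by +13.0 and the second reaction's by +8.3 kcal/mol; 4.7 kcal/mol lies between the two steps, and the higher one is the first reaction's. Of the first reaction's step of +13.0 kcal/mol from enthalpy to free energy (harmonic, 1 atm), translation gives +10.6, rotation +5.5, the vibrations -3.1 kcal/mol. Of the second reaction's step of +8.3 kcal/mol from enthalpy to free energy (harmonic, 1 atm), translation gives +8.3, rotation +0.8, the vibrations -0.8 kcal/mol. The gap between the two steps comes from the motion of whole molecules (translation and rotation), 7.0 kcal/mol; 2.3 kcal/mol of it is taken back by the vibrations; in 82 of 100 pairs of this kind in which this step leads the larger of the two differences comes from the motion of whole molecules. In 67 of 100 pairs of this kind the zero-point step is the lower where a hydrogen is among the atoms whose bonds form or break; in this pair it is the other way round; here every pair of the kind is counted, whichever step leads, and only the two zero-point steps are compared.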